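`C[Se@:5](=[O:2])[CH2:7][CH2:6]c1ccccc1F>>C[Se:5][OH:2].Fc1ccccc1[CH:6]=[CH2:7]`

`C[Se@@:5](=[O:2])[CH2:7][CH2:6]c1ccoc1>>C[Se:5][OH:2].c1cc([CH:6]=[CH2:7])co1`

The pair shown is made of two reactions of a single class: from left to right as drawn, a selenoxide syn elimination each time.

Both reactions share the same reacting core. On the left-hand side of each stands a single molecule: Se5 carries a methyl group, the double-bonded oxygen O2 and the methylene carbon C7, and C7 is joined to C6, which bears H6. On the right-hand side of each stand two molecules: a selenium compound in which Se5 holds the methyl group and O2, with the former H6 on O2, and an alkene with C6 and C7 as its double-bonded carbons. The new bond is H6-O2. H6-C6 and C7-Se5 are gone. C6-C7 rises to a double bond, and Se5-O2 drops to a single bond. The one group that is changed stands on C6, an atom whose bonds change, on both sides of the arrow. In the 2-fluorophenyl member it is a six-membered carbon ring with fluorine on the ring carbon next to the one joined to C6. In the 3-furyl member it is a five-membered ring of four carbons and one oxygen, joined to C6 through a ring carbon with one further ring carbon between it and that oxygen.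

Right-hand side less left-hand side, taken between the separate, relaxed molecules of the two sides: that is either member's reaction energy; the reaction energies compared are electronic ones, from the single level B3LYP-D3(BJ)/def2-SVP; the four numbers rest on the structures optimised in the gas phase; two reaction energies within 1.0 kcal/mol of each other are too close to call; otherwise the more negative one is named as the lower. In the gas phase the 2-fluorophenyl member shows a reaction energy of 2.6 kcal/mol, the 3-furyl member one of 0.8 kcal/mol, so that the 3-furyl member lies 1.8 kcal/mol lower. The 2-fluorophenyl member has a reaction energy of 3.1 kcal/mol in a conductor-like polarizable continuum model of toluene, the 3-furyl member one of 1.2 kcal/mol, so that the 3-furyl member lies 1.9 kcal/mol lower. Run the 3-furyl member's reaction forwards and the 2-fluorophenyl member's backwards, on paper: the energy of that exchange is the 3-furyl member's reaction energy less the 2-fluorophenyl member's. The shifts from the gas phase to the conductor-like model of toluene are +0.5 kcal/mol (the 2-fluorophenyl member) and +0.4 kcal/mol (the 3-furyl member); that takes the difference from -1.8 kcal/mol to -1.9 kcal/mol: a change of 0.1 kcal/mol. For 56 pairs from 61 reactions of the class, this change of medium shifts a reaction energy by 0.4 kcal/mol and the difference within a pair by 0.5 kcal/mol, median sizes; in eight pairs out of ten the difference changes by at most 0.9 kcal/mol; a lower member can be named in the gas phase in 41 pairs: in the conductor-like model of toluene the same member is lower in 39, the other in none, and the call is too close in 2; that count includes this pair. On a further pair from this class, the difference in the gas phase is kept as the estimate in the conductor-like model of toluene, with 0.9 kcal/mol either way covering eight cases out of ten; the lower member stays the lower in 39 of 41 pairs that can be ranked; here the difference is no steadier than a single reaction energy, whose median shift is 0.4 kcal/mol against 0.5 kcal/mol; the counts compare one setting with the other and give no verdict on the continuum model. Carried over unchanged, this pair's difference would be off by 0.1 kcal/mol, within the 0.9 kcal/mol allowed; the ranking is the same both times: the 3-furyl member lies lower in the gas phase and in the conductor-like model of toluene.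

How often such an estimate holds was counted on some computed cases of the class; for further cases it may hold less often.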